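`c1coc([C:9]2=[CH:6][CH2:4][CH2:1]2)c1`

Which bonds change in this step, between which atoms, and what barrier does the calculation give for it? The carbon C9 carries a furan ring, joined through the furan carbon next to the ring oxygen, and it is also one end of a carbon-carbon double bond whose other end, C6, bears one hydrogen. Each of these two alkene carbons has a methylene group as its neighbour: C1 on C9 and C4 on C6. C1 and C4 are bonded to each other, and each bears two hydrogens. The reaction as drawn is `c1coc([C:9]2=[CH:6][CH2:4][CH2:1]2)c1>>c1coc([C:9]([CH:6]=[CH2:4])=[CH2:1])c1`. As drawn, from left to right, this step is an electrocyclic ring opening of a cyclobutene.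

The reactant holds two rings, the five-membered furan and a four-membered carbocycle made of C1, C4, C6 and C9, and the two rings are linked by one single bond from C9 to the furan. Of the four bonds of the carbocycle, every one changes. C1-C4, the single bond between the two methylene carbons, breaks, and that is the one bond lost; no bond forms between atoms that were unconnected in the reactant. C1-C9 rises to a double bond, C6-C4 rises to a double bond, and C9-C6 drops to a single bond, all in the same step. The furan ring stands outside these changes, and no hydrogen moves from one carbon to another. The product is the open-chain diene `[CH2:4]=[CH:6][C:9](=[CH2:1])c1ccco1`: its new double bonds end in two terminal methylene groups, C1 on C9 and C4 on C6, while C9 still bears the furan ring.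

Gas phase, electronic energies, barriers from the reactant at its lowest located minimum; the geometries come from B3LYP-D3(BJ)/def2-SVP. -2.1 kcal/mol: by so much this step's barrier moves from B3LYP-D3(BJ)/def2-SVP, 35.8 kcal/mol, to B3LYP-D3(BJ)/def2-TZVP, 33.7 kcal/mol. Among the 208 steps of its class computed alike the median move is -2.1 kcal/mol; between -2.4 kcal/mol and -1.6 kcal/mol lie eight of ten: this step lies inside that span. What to allow for on a next step of this class computed alike: 0.5 kcal/mol around the barrier at B3LYP-D3(BJ)/def2-SVP with the class's median added, as in eight of ten or more of these steps. Held against this step: the sum, 33.7 kcal/mol, lies 0.0 kcal/mol from the barrier at B3LYP-D3(BJ)/def2-TZVP, 33.7 kcal/mol: inside the allowance.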